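`CC(C)(C)/[C:5](=[CH:1]/[O:7][C:9](C)=O)[C:6](C)=[O:2]>>CC(C)(C)/[C:5]([CH:1]=[O:7])=[C:6](\C)[O:2][C:9](C)=O`

`CC(C)C/[C:5](=[CH:1]/[O:7][C:9](C)=O)[C:6](C)=[O:2]>>CC(C)C/[C:5]([CH:1]=[O:7])=[C:6](\C)[O:2][C:9](C)=O`

One class holds both reactions shown: taken from left to right as drawn, either one is a 1,5-shift of an acyl group between the two oxygens of an enol ester of a 1,3-dicarbonyl compound.

The single change between the two structures: the group on C5, tert-butyl in the tert-butyl member, isobutyl in the isobutyl member. In the tert-butyl member, C5 is bonded to a quaternary carbon bearing three methyl groups; in the isobutyl member, to a methylene whose neighbouring carbon bears two methyl groups.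

Left-hand side of both: C1 carries one hydrogen, is double-bonded to C5 and holds O7, and O7 carries the acetyl group through C9. C5 also bears C6, a ketone carbon with a methyl group and O2 as its carbonyl oxygen. Right-hand side of both: the acetyl group stands on O2, and C1 is an aldehyde carbon.

O2-C9 forms and O7-C9 breaks. C6-C5 rises to a double bond, and so does C1-O7. O2-C6 drops to a single bond, and so does C5-C1.

The changed group sits on C5, an atom of both C6-C5 and C5-C1, two bonds from O2 and two from O7. On the left-hand side, C9 stands three bonds from C5 through O7 and C1; on the right-hand side, three bonds through O2 and C6.

The four reaction energies are electronic energies, computed for the gas phase; reaction energies are ranked with their signs, the more negative being the lower, and not ranked at 1.0 kcal/mol or less apart; for both members the reaction energy is taken between the reactant and the product, each at its lowest located minimum, right-hand side less left-hand side; at neither level is a structure relaxed again: reactants and products stand as optimised at B3LYP-D3(BJ)/def2-SVP.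

Taken at M06-2X/def2-TZVP, the reaction energy is 8.3 kcal/mol in the tert-butyl member's case and 3.8 kcal/mol in the isobutyl member's; the two differ by 4.5 kcal/mol, with the isobutyl member the lower.

At ωB97M-V/def2-TZVP, 8.3 kcal/mol is computed as the reaction energy of the tert-butyl member, 3.5 kcal/mol as that of the isobutyl member, so that the isobutyl member lies 4.8 kcal/mol lower.

Subtracting the tert-butyl member's reaction energy from the isobutyl member's gives the energy of a formal exchange: the isobutyl member's reaction forwards, the tert-butyl member's backwards.

Between M06-2X/def2-TZVP and ωB97M-V/def2-TZVP the shifts in reaction energy are 0.0 kcal/mol for the tert-butyl member, -0.3 kcal/mol for the isobutyl member; with its sign, the difference is -4.5 kcal/mol before and -4.8 kcal/mol after the change, 0.3 kcal/mol apart.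

Within the class (310 counted pairs from 234 reactions), one reaction energy shifts by 0.1 kcal/mol and a pair's difference by 0.2 kcal/mol (median sizes); in eight pairs out of ten the difference changes by 0.3 kcal/mol at most; for the 93 pairs that can be ranked at M06-2X/def2-TZVP, the ranking at ωB97M-V/def2-TZVP is the same in 84, reversed in none and too close to call in 9; that count includes this pair.

If the pair is a new one of this class, the difference at M06-2X/def2-TZVP serves as the estimate at ωB97M-V/def2-TZVP, to within 0.3 kcal/mol eight times out of ten; of the 93 ranked pairs the ranking survives in 84; in this class one reaction energy alone shifts no more than a difference changes: 0.1 kcal/mol against 0.2 kcal/mol in the median; agreement between the two settings is counted; the accuracy of either level is a separate matter.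

Carried over unchanged, this pair's difference would be off by 0.3 kcal/mol, within the 0.3 kcal/mol allowed; the ranking is the same both times: the isobutyl member lies lower at M06-2X/def2-TZVP and at ωB97M-V/def2-TZVP.

How often such an estimate holds was counted on some computed cases of the class; for further cases it may hold less often.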